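The forecaster saw only the structures and the bonds that change, and it saw no number of the calculation. The reaction as drawn is `[C@@:4](/C=C(\CC(=O)[C@@H](O)CCCC)OC)([O-:2])(OCC(F)(F)F)[NH2+:11]CCC.[nH:6]1[c:8](cccc1)=[O:7]>>[OH:2][C@@:4](/C=C(/OC)CC(=O)[C@@H](O)CCCC)([NH:11]CCC)OCC(F)(F)F.[n:6]1[c:8]([OH:7])cccc1`. The drawing shows a proton relay by way of 2-pyridone which converts a zwitterionic tetrahedral adduct into the neutral one. In the substrate, C4 carries four groups: O2 with a formal negative charge, N11 with a formal positive charge, the trifluoroethoxy oxygen, and a carbon of a methoxy-bearing double bond. N11 bears H11 and the propyl group. In the pyridone, N6 bears H6 and C8 bears O7 as a carbonyl oxygen. Two bonds form, O2-H6 and H11-O7, and two break, N11-H11 and N6-H6. In the products, O2 is a hydroxyl oxygen on C4, N11 has lost H11, and the ring bears a hydroxyl group on C8. The butyl chain, the secondary alcohol and the ketone of the substrate carry no labels.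

The forecaster judged that charge separation across a single carbon was very costly. It reasoned that the substrate should be a high-energy species and that neutralisation should be strongly downhill. The forecaster thought the trifluoroethoxy group would temper O2 somewhat, but it judged O2 to remain a strong base. It judged the positively charged nitrogen to be a strong acid. The forecaster expected short, strongly polarised contacts from H11 to O7 and from H6 to O2 in the reactants, so that both proton positions should be soft. It reasoned that the loss of charge would easily pay for giving up the pyridone form. It concluded that the barrier should be low. The forecaster argued that O2 was the main driving force, so that H6 should have moved substantially off N6 towards O2 in the transition state. It expected H11 to be stretched only modestly from N11. It expected N11-H11 to be lengthened beyond a normal bond. It expected O2-H6 to be longer than a finished hydroxyl bond and well short of a contact.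

The neural network potential OrbMol v2 yielded both energies and geometries. The scale is gas-phase electronic energy, from the minimum at the start of the path, save where noted; at the start of the path the molecules form one complex. The calculation places a 4.8 kcal/mol barrier on this step. The blind guess of 2.5 kcal/mol for the barrier turned out 2.3 kcal/mol too low. For the step as a whole there is a reaction energy of -2.3 kcal/mol, between the minima at either end, the products staying together as one complex. At this level, and between these complexes, the step is less downhill than the forecaster expected. The path was traced from a single starting conformer.

GFN2-xTB provided the Wiberg bond orders. The two bonds to H6 show a bond order of 0.50 for O2-H6 in the transition state beside a bond order of 0.37 for N6-H6. The two bonds to H11 show a bond order of 0.69 for N11-H11 beside a bond order of 0.20 for H11-O7. Among the heavy atoms there is a bond order of 1.12 for C4-O2, a bond order of 0.80 for C4-N11 and a bond order of 1.37 for O7-C8. The lengths come next. The two bonds that break appear with N11-H11 at 1.04 Å at the path's reactant end and N6-H6 measuring 1.05 Å at the reactant end of the path. The two bonds that form appear with O2-H6 at 0.99 Å at the path's end and H11-O7 measuring 1.00 Å at the product end of the path. For the bonds that break, N11-H11 in the transition state, 1.11 Å, is shorter than N6-H6, 1.34 Å. The blind forecast of 1.12 Å for N11-H11 at the saddle was 0.01 Å too long. For the bonds that form, O2-H6 at the saddle, 1.15 Å, is shorter than H11-O7, 1.48 Å. The blind guess of 1.22 Å for O2-H6 in the transition structure proved 0.07 Å too long. The potential was fitted to ωB97M-V/def2-TZVPD. A correction fitted to DFT on like steps lowered the energy of the saddle point by three tenths of a kcal/mol.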